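The bonds to be made in `[CH:2]#[N+:5][CH2-:9].COC[N:3]=[C:7](C)C>>COC[N:3]1[CH2:9][N:5]=[CH:2][C:7]1(C)C` are C2-C7 and C9-N3. The step drawn here, read from left to right, is a 1,3-dipolar cycloaddition of a nitrile ylide to an imine. The ylide is a chain of three heavy atoms. C2 is its carbon end and carries one hydrogen; a triple bond joins it to N5, which bears the positive charge. N5 is joined in turn to C9, a methylene end that bears the negative charge. The imine carries a methoxymethyl group on its nitrogen N3, and its carbon C7 carries two methyl groups. In the same step C7-N3 drops to a single bond, and the triple bond at C2 becomes a carbon-nitrogen double bond. The product is a five-membered ring of C2, N5, C9, N3 and C7, with both formal charges gone: C7 now bears C2 as well as its methyl groups, N3 bears C9 as well as its methoxymethyl group, and C9 is a methylene joining N3 and N5. Gas phase, electronic energies, barriers from the separated molecules; the geometries come from B3LYP-D3(BJ)/def2-SVP. This step's barrier is 6.9 kcal/mol at M06-2X/def2-TZVP and 6.5 kcal/mol at ωB97M-V/def2-TZVP: it moves by -0.4 kcal/mol. Its class, 30 steps computed alike, has a median of -0.4 kcal/mol for that change, with eight of ten from -0.7 kcal/mol to -0.1 kcal/mol: this step lies inside that span. What carries over to a next step computed alike is the barrier at M06-2X/def2-TZVP plus the class's median, with an allowance of 0.3 kcal/mol, as an estimate of the barrier at ωB97M-V/def2-TZVP: the sum lay that near in eight of ten or more of the steps counted. This step's own barriers, 6.9 kcal/mol at M06-2X/def2-TZVP and 6.5 kcal/mol at ωB97M-V/def2-TZVP, differ by 0.4 kcal/mol; adding the median gives 6.5 kcal/mol and leaves 0.0 kcal/mol: within the allowance. This step belongs to the 30 steps counted.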